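Read off the structures in `c1ccc(O[C@H:9]([CH:7]=[CH2:5])[O:8][C:2]#[N:1])cc1>>c1ccc(O/[CH:9]=[CH:7]/[CH2:5][N:1]=[C:2]=[O:8])cc1`, the one substituent at the reacting atoms beyond the chain itself is a phenoxy group, and its oxygen stands on C9. The phenyl ring lies outside the reacting atoms.

The step drawn here, read from left to right, is a [3,3]-sigmatropic rearrangement of an allylic cyanate or thiocyanate to an isocyanate or isothiocyanate.

What does the reactant `[CH2:5]=[CH:7][C@H:9]([O:8][C:2]#[N:1])Oc1ccccc1` carry at each reacting atom? C9 is a stereocentre with four different neighbours: a hydrogen, the phenoxy oxygen, C7 of a vinyl group and O8. C7 bears one hydrogen and is double-bonded to C5, a methylene end. O8 links C9 to C2, and C2 is triple-bonded to N1, so a cyano group sits on O8. N1 is the open end of the chain and bears nothing else.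

Which bonds are made and lost? One bond forms and one breaks. N1-C5 forms, joining the nitrogen end to the methylene end. O8-C9 breaks, parting the cyano oxygen from the stereocentre.

What becomes of the bonds between them? C7-C5 drops to a single bond, and C9-C7 rises to a double bond. C2-O8 rises to a double bond, and N1-C2 drops from a triple to a double bond. The bond from C9 to the phenoxy oxygen stands unchanged on both sides.

Which atoms take part at the saddle point? There N1, C2, O8, C9, C7 and C5 form a ring of six atoms.

What is new in the product `[O:8]=[C:2]=[N:1][CH2:5]/[CH:7]=[CH:9]/Oc1ccccc1`? C5 now bears nitrogen, the end of an isocyanate group. C9 has lost its stereocentre and bears the phenoxy oxygen on an alkene drawn trans.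

Electronic energies in the gas phase, barriers from the reactant at its lowest located minimum; both levels on geometries from B3LYP-D3(BJ)/def2-SVP.

The barrier of this step: 7.9 kcal/mol at B3LYP-D3(BJ)/def2-SVP; 12.8 kcal/mol at ωB97M-V/def2-TZVP; the move, +4.9 kcal/mol.

Eight of ten of the 165 steps of its class computed alike show a move between +4.1 kcal/mol and +6.9 kcal/mol, with a median of +5.1 kcal/mol: this step lies inside that span.

In eight of ten or more of these steps the class's median, added to the barrier at B3LYP-D3(BJ)/def2-SVP, gave the barrier at ωB97M-V/def2-TZVP to within 1.8 kcal/mol: on a next step of the class computed alike allow for that much.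

Held against this step: the sum, 13.0 kcal/mol, lies 0.2 kcal/mol from the barrier at ωB97M-V/def2-TZVP, 12.8 kcal/mol: inside the allowance.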